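`C[N:9]=[N+:4]=[N-:8].C[C:1](C)=[CH2:5]>>C[N:9]1[N:4]=[N:8][CH2:5][C:1]1(C)C`

`Fc1c(F)c(F)c([N:9]=[N+:4]=[N-:8])c(F)c1F.C[C:1](C)=[CH2:5]>>C[C:1]1(C)[N:9](c2c(F)c(F)c(F)c(F)c2F)[N:4]=[N:8][CH2:5]1`

Read from left to right, both reactions drawn here are of one class: each is a 1,3-dipolar cycloaddition of an azide to an alkene.

The single change between the two structures is the group on N9. The methyl member carries a methyl group there, and the pentafluorophenyl member carries a ring of six carbon atoms, five of them bearing fluorine and the sixth bonded to N9. N9 is itself a reacting atom and gains a bond in each reaction, so the changed group sits directly on an atom that gains a bond.

Each azide is a chain of three nitrogen atoms: N9 bears the group, N4 is the middle atom with a formal positive charge, and N8 is the end atom with a formal negative charge. The partner in both members is one alkene, isobutene, in which C1 bears two methyl groups, C5 is a methylene end, and a double bond joins C1 to C5.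

In both members, two bonds form: N9-C1 and N8-C5. No bond breaks as drawn: N9-N4 drops to a single bond, and C1-C5 drops to a single bond.

Each product is a triazoline, a five-membered ring running through N9, N4, N8, C5 and C1. A double bond joins N4 to N8 in this ring, C1 bears the two methyl groups, and N9 bears the methyl group in the one product and the pentafluorophenyl group in the other.

The barriers are given in electronic energy, all of them at B3LYP-D3(BJ)/def2-SVP; either member's barrier starts from the separated molecules; one set of geometries, from the gas phase, serves both media; two barriers that lie 1.0 kcal/mol or less apart count as too close to call.

For the methyl member the barrier in the gas phase is 14.8 kcal/mol, for the pentafluorophenyl member it is 10.6 kcal/mol: the two lie 4.2 kcal/mol apart, and the pentafluorophenyl member has the lower barrier.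

In a conductor-like polarizable continuum model of toluene, the methyl member has a barrier of 15.6 kcal/mol and the pentafluorophenyl member one of 11.0 kcal/mol, a gap of 4.6 kcal/mol with the pentafluorophenyl member as the lower.

The change from the gas phase to the conductor-like model of toluene moves the methyl member's barrier by +0.8 kcal/mol and the pentafluorophenyl member's by +0.4 kcal/mol; the gap, the pentafluorophenyl member's barrier less the methyl member's, goes from -4.2 kcal/mol to -4.6 kcal/mol: a move of 0.4 kcal/mol.

Across 490 counted pairs of 505 reactions in this class, 0.8 kcal/mol is the median size of a barrier's move and 0.3 kcal/mol that of a gap's; eight of ten gaps move by 0.6 kcal/mol or less; counted over the 278 pairs whose gap is called in the gas phase: the same order in the conductor-like model of toluene in 253, the other order in none, too close to call in 25; this pair is among those counted.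

With a further pair of the class in view, the gap in the gas phase stands for the gap in the conductor-like model of toluene, give or take 0.6 kcal/mol in eight cases of ten; against a gap's 0.3 kcal/mol, a barrier's own median move is 0.8 kcal/mol: twice as much or more; these numbers leave aside how near the continuum model comes to the truth.

For this pair the gap's move is 0.4 kcal/mol: within the 0.6 kcal/mol that covers eight cases of ten; the pentafluorophenyl member has the lower barrier in the gas phase and in the conductor-like model of toluene alike: the order holds.

How often such an estimate holds was counted on some computed cases of the class; for further cases it may hold less often.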